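On the reactant side there are two small molecules, and the whole change reads `NN=[N+:4]=[CH-:9].[H]/N=[CH:7]/C>>[H]/N=[C:7](/C)[CH2:9]/[N:4]=N/N`. One is a chain with a terminal carbon bearing a formal negative charge, double-bonded to a positively charged nitrogen that carries on to a further nitrogen and an amino group. The other is an imine with a methyl group and a hydrogen on its carbon. C9-H7 forms, C9-C7 forms and C7-H7 breaks. Partner A is `[CH-:9]=[N+:4]=NN`, which bears N4 and C9, and partner B is `[H]/N=[CH:7]/C`, which bears H7 and C7. In the calculation, where the path begins, the two partners lie side by side in one complex.

Reactant end of the path, transition state, product end: in that order, the named atoms' IAO charges, at B3LYP-D3(BJ)/def2-SVP, in e: N4 0.11, -0.11, -0.24; C9 -0.22, -0.23, -0.17; H7 0.09, 0.12, 0.13; C7 0.06, 0.13, 0.19.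

N4 is the positively charged nitrogen of the drawing, joined to the terminal carbon on one side and to the chain's next nitrogen on the other; among the named atoms N4 has become more negative by 0.22 e on the way to the transition state, more than any other. The imine brings its carbon, the hydrogen on it, the methyl group and the imine nitrogen with its own hydrogen, and partner B as a whole bears a net charge of +0.22 e at the transition state: it has given up that much negative charge to the other partner.

The Wiberg bond orders (IAO basis, at B3LYP-D3(BJ)/def2-SVP) of the bonds that change, again at the reactant end of the path, the transition state and the product end: C9-H7 0.00, 0.49, 0.93; C9-C7 0.00, 0.25, 0.98; C7-H7 0.92, 0.43, 0.00; C9-N4 2.09, 1.56, 1.02.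

C9, C7 and H7 make up the three-membered ring of the transition state, with the hydrogen placed between the two carbons, and C9-N4 lies outside that ring. A synchronicity of 1 would mean that the bonds that form or break (C9-H7, C9-C7 and C7-H7) have all gone through the same share of their change in bond order at the transition state; it is 0.79, and the bonds that only change their order are not counted in it.

Inserting the terminal carbon of the chain into the imine's carbon-hydrogen bond comes out in the computed result with a 21.5 kcal/mol barrier in electronic energy above the separated molecules at ωB97M-V/def2-TZVP//B3LYP-D3(BJ)/def2-SVP in the gas phase.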